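`COc1ccccc1[C:2]#[N+:7][O-:6].Cl[CH:3]=[CH2:4]`

Which groups sit at the reacting atoms? A phenyl ring stands on C2, the carbon of the nitrile oxide, and it carries a methoxy group on the ring carbon next to the one bonded to C2. Chlorine and one hydrogen stand on C3 of vinyl chloride, and C4 is a methylene end: `COc1ccccc1[C:2]#[N+:7][O-:6].Cl[CH:3]=[CH2:4]>>COc1ccccc1[C:2]1=[N:7][O:6][C@@H:3](Cl)[CH2:4]1`. As drawn, from left to right, this step is a 1,3-dipolar cycloaddition of a nitrile oxide to an alkene.

What does each molecule bring? The nitrile oxide brings the chain C2, N7, O6, with a triple bond between C2 and N7, a formal positive charge on N7 and a formal negative charge on O6. Vinyl chloride brings the double bond C4-C3.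

Which bonds change? Two bonds form: C2-C4 joins the nitrile oxide carbon to the methylene end, and O6-C3 joins the oxygen to the carbon that bears chlorine. C4-C3 drops to a single bond. C2-N7 is drawn double in the product, and N7 and O6 carry no formal charge there.

What does the product look like at C3? The product ring closes through C2, N7, O6, C3 and C4. C3 is drawn as a stereocentre, with O6, C4, chlorine and one hydrogen on it.

Nothing was optimised in a solvent model: the gas-phase geometries are kept, and the energy in such a model is computed on them as they are; barriers are heights above the separated molecules; one level serves throughout, B3LYP-D3(BJ)/def2-SVP, and the energies are electronic. This step's barrier stands at 10.2 kcal/mol in the gas phase and at 11.1 kcal/mol in a conductor-like polarizable continuum model of acetonitrile; that makes a shift of +0.9 kcal/mol.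

In the class as counted, 1,540 steps, the median of the shifts is +1.6 kcal/mol, and +0.8 kcal/mol to +3.0 kcal/mol is the span of eight in ten; this step, itself counted, lies within that span.

Should a further step of the class come up, its barrier in the gas phase plus 1.6 kcal/mol stands for the one in the conductor-like model of acetonitrile; the margin that goes with the estimate is 1.4 kcal/mol, the span's greatest distance from the median; no error of a continuum model is in that margin, only the spread of the shift; more than half of the median shift is margin here (1.4 kcal/mol of 1.6 kcal/mol): the direction carries to a further step, the size much less so. Carried out on this step, the rule gives 10.2 kcal/mol plus 1.6 kcal/mol, that is 11.8 kcal/mol; in the conductor-like model of acetonitrile the calculation finds 11.1 kcal/mol, so that 0.7 kcal/mol lies between the two, inside the margin; without the 1.6 kcal/mol of the rule the gap is 0.9 kcal/mol.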